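Let us put the drawing on the board: `O(C)c1c(OC)cc2c(c1)C=C(CC2)/[CH:7]=[CH:5]/C(N1CCCCC1)=O.[CH:9]1=[CH:3]C[CH:1]=[CH:4]1>>COc1c(cc2c(C=C([C@H:7]3[C@H:3]4C[C@@H:1]([C@@H:5]3C(=O)N3CCCCC3)[CH:4]=[CH:9]4)CC2)c1)OC`. C5 carries the carbonyl of the piperidine amide. C7 is bonded to an alkene carbon of a six-membered ring, and that ring is fused to a benzene ring with two methoxy groups. In the cyclopentadiene, C1 and C3 are the two ends of the diene, and a ring methylene joins them.

As drawn, the step is a Diels-Alder reaction.

Two bonds form, C7-C3 and C5-C1. C7-C5, C3-C9 and C4-C1 each drop to a single bond, and C9-C4 turns into a double bond.

What should we make of these groups? The forecaster saw the drawings, the changing bonds, the method and what was asked, but no number. The forecaster expected the amide carbonyl to be a weak acceptor because the piperidine nitrogen would donate into it. It reasoned that the arm on C7 would raise the orbital energies of the alkene and reduce its electrophilicity. The forecaster thought that reaction would also sacrifice the extended conjugation of that arm, and it expected a barrier above that of a simple acrylate with cyclopentadiene.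

For the geometry, the forecaster reasoned that the amide alone would make C7 the more electrophilic end. It expected the arm on C7 to offset much of that polarisation. The forecaster concluded that the amide should win slightly; it expected C7-C3 to be the shorter bond and C5-C1 to be the longer one.

Now we look at the transition state. C7-C3 at the transition state, 2.17 Å, is shorter than C5-C1, 2.23 Å. For comparison, the two new bonds show a C7-C3 distance of 1.57 Å at the product end and C5-C1 measuring 1.57 Å at the path's product end. Concerning the bond to C3, the blind guess of 2.18 Å for C7-C3 at the saddle proved 0.01 Å too long. The forecast of 2.34 Å for C5-C1 proved 0.11 Å too long.

Next we turn to the bonding. GFN2-xTB supplied the Wiberg bond orders and the charges. The two new bonds carry a bond order of 0.33 for C7-C3 at the transition state and a bond order of 0.31 for C5-C1. The old alkene of the substrate shows a bond order of 1.42 for C7-C5. Around the cyclopentadiene we read a bond order of 1.46 for C3-C9, a bond order of 1.40 for C9-C4 and a bond order of 1.47 for C4-C1.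

Which partner gives electrons? The cyclopentadiene has given up electron density at the saddle point, and the substrate has taken up electron density at the transition state.

How high is the step?

OrbMol v2 (a neural network potential) produced both energies and geometries. The potential was built to copy ωB97M-V with def2-TZVPD. A small network trained on like steps at the potential's target DFT level corrected both geometries and energies. The measure is gas-phase electronic energy, from the partners' complex. For this step we write down an activation barrier of 18.2 kcal/mol. The blind forecast of 22.0 kcal/mol for the barrier lay 3.8 kcal/mol too high. The start is one located arrangement of the partners, in one conformer, which need not be the lowest.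

Where does the step finish? On the board we close with a reaction energy that comes to -20.8 kcal/mol between the path's two minima. The carbonyl group on the alkene lies under the diene (endo), and the other approach is not told here.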